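In carbamic acid `N[C:1](=[O:4])O` the carbonyl carbon C1 carries an amino group and a hydroxyl group besides its double bond to the carbonyl oxygen O4; in the imine `C/[CH:9]=[N:7]/C` the double bond joins N7, which carries a methyl group, to C9, which carries a methyl group and one hydrogen. The reaction as drawn is `N[C:1](O)=[O:4].C/[N:7]=[CH:9]/C>>C[N:7]1[C:1](N)(O)[O:4][CH:9]1C`. What changes in this step is this: a carbon-nitrogen bond forms, a carbon-oxygen bond forms, a carbon-nitrogen double bond becomes a single bond and a carbon-oxygen double bond becomes a single bond; the class of this step holds steps that start from two molecules, taken from a public data set and computed anew, that share one pattern of such changes with it. The sorting looks at the changing bonds and at which of them share an atom, at nothing beyond in the molecules; the members hold up to 9 non-hydrogen atoms. The new bond N7-C1 joins the imine nitrogen to the carbonyl carbon, and the new bond C9-O4 joins the imine carbon to the carbonyl oxygen. In the same step C1-O4 drops to a single bond and C9-N7 drops to a single bond. The product `C[CH:9]1[O:4][C:1](N)(O)[N:7]1C` holds a four-membered ring. In it N7 and O4 each link C1 to C9. C1 now bears the amino and hydroxyl groups beside its two ring bonds, C9 bears the methyl group and its hydrogen, N7 bears its methyl group, and O4 bears no group beyond the ring. Gas phase, electronic energies, barriers from the separated molecules; the geometries come from B3LYP-D3(BJ)/def2-SVP. 56.9 kcal/mol at B3LYP/def2-SVP, 50.9 kcal/mol at B3LYP-D3(BJ)/def2-SVP: this step's barrier moves by -6.0 kcal/mol between the two. Its class, 88 steps computed alike, has a median of -4.7 kcal/mol for that change, with eight of ten from -5.9 kcal/mol to -3.9 kcal/mol: this step lies under the lower end of that span. For a next step of this class computed alike, add the class's median to its barrier at B3LYP/def2-SVP and allow 1.2 kcal/mol either way for the barrier at B3LYP-D3(BJ)/def2-SVP: of the steps counted, eight of ten or more bear that out. With nothing added this step's barriers at B3LYP/def2-SVP and at B3LYP-D3(BJ)/def2-SVP lie 6.0 kcal/mol apart; the sum with the median, 52.2 kcal/mol, is 1.3 kcal/mol off, outside the allowance. This step is itself among the 88 steps counted.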